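So, colleagues, let us begin with what the forecaster could see: the two structures, the bonds that change, the level, the medium and the question asked. What it could not see was a single energy, length or bond order from the calculation. We write the step on the board: `CC(C)(C)[N:6]=[N+:9]=[N-:4].CO/[CH:8]=[CH:3]/C>>CO[C@@H:8]1[N:4]=[N:9][N:6](C(C)(C)C)[C@H:3]1C`. The step drawn here, read from left to right, is a 1,3-dipolar cycloaddition of an azide to an alkene. Partner A is `CC(C)(C)[N:6]=[N+:9]=[N-:4]`, which bears N4, N6 and N9, and partner B is `C/[CH:3]=[CH:8]/OC`, which bears C3 and C8.

We read the drawing slowly. N6 carries the tert-butyl group, and N4 stands at the free end of the chain N6, N9, N4. C8 carries the methoxy group, and C3 carries the methyl group. Two bonds form, N6-C3 and N4-C8. In the drawing, N6-N9 drops to a single bond, and C3-C8 does the same. The product holds a ring of five atoms.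

Now we follow the forecaster from these structures. The forecaster reasoned that partner B would be the electron-rich molecule, with its nucleophilic character on C3. It reasoned that partner A would be the electron-poor molecule, with its electrophilic end at N4. The forecaster judged the pairing drawn here to be mismatched, and it reasoned that the natural overlap would put N4 on C3. That mismatch should push the barrier up. The tert-butyl group on N6 should add a further cost as it approaches the methyl-bearing C3. Partner A should also be a sluggish dipole, and bringing two molecules together should carry a large entropic penalty in the free energy.

For the geometry the forecaster expected N6-C3 to develop first, since that should build cationic character at C8 for the methoxy group to stabilise. It expected N4-C8 to lag. Both partial bonds should remain unfinished, so the forecaster concluded that the transition state would sit centrally along the path.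

Now we turn to the calculation, starting with the orbitals of the two partners: the gap from the HOMO of partner B to the LUMO of partner A at B3LYP-D3(BJ)/def2-SVP, 5.2 eV, is smaller than the gap from the HOMO of partner A to the LUMO of partner B at B3LYP-D3(BJ)/def2-SVP, 7.8 eV. Before any energy enters the discussion, we fix the convention: the level is ωB97M-V/def2-TZVP//B3LYP-D3(BJ)/def2-SVP in the gas phase, the energies are given in free energy (low modes after Grimme, 1 M) and a barrier is counted from the separated molecules, unless something else is named. Across the whole step we have a -13.3 kcal/mol reaction energy in free energy (low modes after Grimme, 1 M) between the separate, relaxed molecules of the two sides at ωB97M-V/def2-TZVP//B3LYP-D3(BJ)/def2-SVP in the gas phase.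

We can split the electronic climb by partner: the 24.5 kcal/mol of electronic energy to distort partner A, the 11.0 kcal/mol of electronic energy to distort partner B and the electronic interaction energy of -18.4 kcal/mol between them add up to the barrier of 17.1 kcal/mol in electronic energy above the separated molecules at B3LYP-D3(BJ)/def2-SVP in the gas phase. With the convention fixed above, the step faces a barrier that comes to 34.8 kcal/mol in free energy (low modes after Grimme, 1 M) above the separated molecules at ωB97M-V/def2-TZVP//B3LYP-D3(BJ)/def2-SVP in the gas phase. The blind forecast of 30.0 kcal/mol for the barrier in free energy (low modes after Grimme, 1 M) above the separated molecules at ωB97M-V/def2-TZVP//B3LYP-D3(BJ)/def2-SVP in the gas phase lies 4.8 kcal/mol under the calculated value.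

Next we look at the geometry of the saddle point. The optimised structure has N6-C3 at 2.14 Å at the transition state. The forecast of 2.15 Å for N6-C3 is 0.01 Å longer than the calculated value and counts as a hit. On the oxygen-bearing side we find N4-C8 at 2.16 Å. The forecast of 2.35 Å for N4-C8 is 0.19 Å longer than the calculated value. In the finished ring we reach N6-C3 at 1.47 Å at the product end of the path and N4-C8 at 1.48 Å.

Lengths give us one view of the path, and bond orders give us another. The bond orders are of Wiberg's kind, in the IAO basis and the charges are IAO charges, at B3LYP-D3(BJ)/def2-SVP. On the board we write a bond order of 0.34 for N6-C3 at the transition state and a bond order of 0.35 for N4-C8. Within the old framework of the partners we read a bond order of 1.42 for N6-N9, a bond order of 1.46 for C3-C8 and a bond order of 2.05 for N9-N4. N6-C3 has made 35% of its change in bond order, and N4-C8 has made 36% of its change in bond order. The saddle point carries a synchronicity of 0.99 at the transition state. The two forming bonds have made 36% of their change in bond order on average at the transition state. The blind forecast that the transition state would be central does not hold: the saddle point is early.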